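`OC1C[N:9]([CH3:4])[CH2:8]1`

Look at the ring of atoms in which the bonds change: H8, C8, N9, C4 and H4. At the saddle point these reacting atoms form a ring of five atoms. Where do they sit in the starting molecule? You have `OC1C[N:9]([CH3:4])[CH2:8]1`, a four-membered ring holding one nitrogen, with a hydroxyl group on the carbon opposite that nitrogen. N9 carries a methyl group, whose carbon is C4, and H4 is one of its hydrogens. C8 is a ring carbon next to N9, and H8 is a hydrogen on it.

What must happen? Read it off `OC1C[N:9]([CH3:4])[CH2:8]1>>O[C@H]1C[N+:9]([CH2-:4])=[CH:8]1.[H][H]`. C4-H4 breaks and C8-H8 breaks. The two hydrogens join, and H4-H8 forms, which gives `[H][H]` as a separate molecule. What remains is `[CH2-:4][N+:9]1=[CH:8][C@@H](O)C1`, drawn with a positive formal charge on N9, a negative one on C4, and N9-C8 rises to a double bond. The hydroxyl group and the other ring carbons keep their bonds as drawn.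

Now you need an energy, and an energy always belongs to a level. A word on the convention: what follows is electronic energy at B3LYP-D3(BJ)/def2-SVP in the gas phase wherever nothing else is named, with each barrier counted from the minimum at the reactant end of the path. The saddle point and the minima on both sides were optimised at B3LYP-D3(BJ)/def2-SVP, and every other level named below is a single point on those structures. For this geometry's own level the result is a barrier of 65.8 kcal/mol in electronic energy above the minimum at the reactant end of the path at B3LYP-D3(BJ)/def2-SVP in the gas phase.

How high is the barrier at the other levels? How does each of them differ from the geometry's own level, and which way?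

Take them in turn. With the dispersion term left out, you have a barrier of 67.7 kcal/mol in electronic energy above the minimum at the reactant end of the path at B3LYP/def2-SVP//B3LYP-D3(BJ)/def2-SVP in the gas phase. Next in the list stands a barrier of 73.1 kcal/mol in electronic energy above the minimum at the reactant end of the path at M06-2X/def2-TZVP//B3LYP-D3(BJ)/def2-SVP in the gas phase. The remaining level yields a barrier of 72.8 kcal/mol in electronic energy above the minimum at the reactant end of the path at ωB97M-V/def2-TZVP//B3LYP-D3(BJ)/def2-SVP in the gas phase.

And the reaction energy, from one end of the path to the other? In the calculation the step has a 53.1 kcal/mol reaction energy in electronic energy between the minima at the two ends of the path at B3LYP-D3(BJ)/def2-SVP in the gas phase. Then comes a 53.1 kcal/mol reaction energy in electronic energy between the minima at the two ends of the path at B3LYP/def2-SVP//B3LYP-D3(BJ)/def2-SVP in the gas phase. After that you find a 55.9 kcal/mol reaction energy in electronic energy between the minima at the two ends of the path at M06-2X/def2-TZVP//B3LYP-D3(BJ)/def2-SVP in the gas phase. The list closes with a 58.1 kcal/mol reaction energy in electronic energy between the minima at the two ends of the path at ωB97M-V/def2-TZVP//B3LYP-D3(BJ)/def2-SVP in the gas phase.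

Now the shifts in the barrier, in the same order. As for the dispersion term, at B3LYP-D3(BJ)/def2-SVP, in electronic energy, the D3(BJ) dispersion term lowers the barrier, counted from the minimum at the reactant end of the path, by 1.9 kcal/mol. Set against B3LYP-D3(BJ)/def2-SVP, M06-2X/def2-TZVP//B3LYP-D3(BJ)/def2-SVP raises the barrier, counted from the minimum at the reactant end of the path, by 7.3 kcal/mol, both in electronic energy in the gas phase. Set against B3LYP-D3(BJ)/def2-SVP, ωB97M-V/def2-TZVP//B3LYP-D3(BJ)/def2-SVP raises the barrier, counted from the minimum at the reactant end of the path, by 7.0 kcal/mol, both in electronic energy in the gas phase.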